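Let us begin with what the forecaster could see, and what not. It had the structures, the bonds that change, the level, the medium and the question, but no number from the calculation. You get the same drawing: `c1(ccccc1)[C@@H]([N:2]1CCCCC1)[C@H]1C[C@H]2[C@H](C2)C1.[CH3:7][Br:4]>>C1[C@@H]([C@H]([N+:2]2(CCCCC2)[CH3:7])c2ccccc2)C[C@@H]2C[C@@H]21.[Br-:4]`. The step is a substitution of halide by a tertiary amine.

What can you read off it? N2 sits in a six-membered ring and carries one further carbon, which bears a phenyl ring and a bicyclic hydrocarbon group. Both reactants are neutral. In the product N2 carries C7 and a formal positive charge, and bromide is the anion. N2-C7 forms and C7-Br4 breaks.

So how high should the barrier be? The forecaster reasoned that two neutral molecules become an ion pair with nothing to stabilise the growing charge. It thought the nitrogen a fairly strong nucleophile, and it expected the large amine to stabilise positive charge well. The forecaster argued that bromide and a methyl carbon should ease the attack. Against that, the branched benzylic carbon on N2 should hinder the incoming methyl group. The forecaster judged that these effects would leave the barrier somewhat above that of a simple tertiary amine.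

And the two bonds? The forecaster pictured a late transition state with C7-Br4 strongly stretched. It expected N2-C7 to stay clearly longer than in the product because the groups around N2 would keep it from closing.

Now to the calculation. OrbMol v2 (a neural network potential) provided both geometries and energies. Counting starts at the separated molecules, with gas-phase electronic energy, unless noted.

How high is the climb? The calculation gives a 23.6 kcal/mol barrier. The blind forecast of 17.0 kcal/mol for the barrier turned out 6.6 kcal/mol too low. The path started from one initial conformer.

What does the saddle point look like? In the computed geometry you find N2-C7-Br4 at 177° at the saddle. Wiberg bond orders and charges were taken from GFN2-xTB. How far have the two bonds changed? The computed structure has a bond order of 0.39 for N2-C7 in the transition structure and a bond order of 0.54 for C7-Br4.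

Turn to the new bond. Its computed lengths are N2-C7 at 1.50 Å in the path's last minimum and N2-C7 at 1.96 Å at the transition state. The guess of 2.08 Å for N2-C7 lay 0.12 Å too long.

And the bond that breaks? Here you have C7-Br4 at 1.94 Å in the path's first minimum and C7-Br4 at 2.48 Å in the transition structure. The forecast of 2.48 Å for C7-Br4 proved right to the printed digit. The potential was fitted to ωB97M-V with def2-TZVPD.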